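`Br[c:4]1[cH:6][cH:7]o[cH:2]1.FC[CH:5]=[O:1]>>FC[C@H:5]1[C@@H:7]2O[C@@H:2]([C:4](Br)=[CH:6]2)[O:1]1`

`CO[c:4]1[cH:6][cH:7]o[cH:2]1.FC[CH:5]=[O:1]>>CO[C:4]1=[CH:6][C@@H:7]2O[C@H:2]1[O:1][C@@H:5]2CF`

Taken from left to right as drawn, each of the two reactions is a hetero-Diels-Alder reaction of a diene with a heterodienophile.

The single change between the two drawings is the group on C4: a bromine atom in the bromo member, a methoxy group in the methoxy member. The left-hand side of each reaction holds two molecules: a furan ring with that group on C4, and fluoroacetaldehyde, with its carbon C5 double-bonded to O1. The right-hand side holds one bridged bicyclic molecule. Two new single bonds stand there, the same in both members: C7-C5 and C2-O1. C7 and C2 are the two ring carbons attached to the furan oxygen. No pair of bonded atoms comes apart. C5-O1 drops to a single bond. In the ring, C7-C6 drops to a single bond, C4-C2 drops to a single bond, and C6-C4 rises to a double bond. On the left-hand side, the changed group sits on C4, an atom whose ring bonds change, and C4 stands next to C2, the carbon that takes up O1. On the right-hand side, the group sits on the same atom, now one end of the double bond C6-C4, with C2 on its other side and C6 between it and C7.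

What is compared throughout is the electronic reaction energy in the gas phase; lower means further towards the negative; at 1.0 kcal/mol or less apart, two reaction energies are too close to call; for both members the reaction energy is taken between the separate, relaxed molecules of the two sides, right-hand side less left-hand side; the same structures, those optimised at B3LYP-D3(BJ)/def2-SVP, are used at both levels.

At B3LYP/def2-SVP the reaction energy of the bromo member is 7.1 kcal/mol and that of the methoxy member 3.4 kcal/mol; the difference comes to 3.7 kcal/mol, and the lower value belongs to the methoxy member.

Taken at B3LYP-D3(BJ)/def2-SVP, the reaction energy is 0.8 kcal/mol in the bromo member's case and -2.7 kcal/mol in the methoxy member's; the difference comes to 3.5 kcal/mol, and the lower value belongs to the methoxy member.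

The difference, the methoxy member's reaction energy less the bromo member's, is what a formal exchange would cost or give: the methoxy member's reaction forwards together with the bromo member's backwards.

The step from B3LYP/def2-SVP to B3LYP-D3(BJ)/def2-SVP changes the reaction energy of the bromo member by -6.3 kcal/mol and that of the methoxy member by -6.1 kcal/mol; with its sign, the difference is -3.7 kcal/mol before and -3.5 kcal/mol after the change, 0.2 kcal/mol apart.

Within the class (1,499 counted pairs from 1,358 reactions), this change of level shifts a reaction energy by 6.8 kcal/mol and the difference within a pair by 0.4 kcal/mol, median sizes; in eight pairs out of ten the difference changes by at most 1.3 kcal/mol; a lower member is named at B3LYP/def2-SVP in 1,148 pairs; at B3LYP-D3(BJ)/def2-SVP that member stays lower in 1,013, gives way in 6, and the call is too close in 129; the pairs counted for the class include this pair.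

Looking ahead to the next pair of this class, the difference at B3LYP/def2-SVP is kept as the estimate at B3LYP-D3(BJ)/def2-SVP, with 1.3 kcal/mol either way covering eight cases out of ten; the ranking is kept in 1,013 of 1,148 ranked pairs; single reaction energies are shifted at least twice as much, 6.8 kcal/mol against 0.4 kcal/mol in the median; the 1.3 kcal/mol reflects how the differences scatter, not how accurate either level is.

Held against that rule, this pair's difference changes by 0.2 kcal/mol, within the rule's 1.3 kcal/mol; and the methoxy member keeps the lower reaction energy from B3LYP/def2-SVP to B3LYP-D3(BJ)/def2-SVP.

How often such an estimate holds was counted on some computed cases of the class; for further cases it may hold less often.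

The reaction energies are better taken from ωB97M-V/def2-TZVP, which on the same geometries gives -2.6 kcal/mol for the bromo member and -6.5 kcal/mol for the methoxy member. In electronic energy the step for the bromo member is therefore downhill, not uphill.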